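A: Faced with `c1cccc2c1[C@H](N(C[C:2]#[CH:4])CC2)C1CCC1.c1c(ccc(OC)c1)[N:6]=[N+:9]=[N-:8]>>c1cc2c(cc1)CCN([C@@H]2C1CCC1)C[c:2]1[n:8][n:9][n:6]([cH:4]1)-c1ccc(OC)cc1`, the forecaster thought the alkyne unactivated.

B: As drawn, the step is a cycloaddition of an azide to a terminal alkyne that gives the 1,4-triazole. What did the forecaster make of the groups around the alkyne?

A: The forecaster reasoned that the amine should exert only a weak inductive pull through the methylene group. The forecaster assumed that the ring system on the amine nitrogen would stay clear of the reacting atoms.

B: And the methoxy group on the aryl ring of the azide?

A: The forecaster judged that the methoxy group should enrich the azide slightly and should move the barrier only modestly.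

B: Where did the forecaster place the cost, then?

A: The forecaster reasoned that the main cost should be bending the azide and the alkyne out of their linear shapes. The forecaster expected that cost to weigh heavily because neither partner would be strongly polarised.

B: Which atoms meet?

A: In the product, C4 carries the hydrogen and is bonded to N6, which carries the aryl ring. C2 carries the methylene group and is bonded to N8.

B: How did the forecaster rank those two bonds?

A: The forecaster reasoned that C4-N6 should be the more advanced bond because C4 would be easy to approach and N6 would carry substantial orbital density. The forecaster expected C2-N8 to be the less advanced bond because the substituent would hinder approach at C2 and C2 would have to bend against a heavier group.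

B: What kind of calculation answers this?

A: OrbMol v2 (a neural network potential) supplied both energies and geometries. The potential stands in for ωB97M-V/def2-TZVPD. A small network taught on similar steps at the potential's target DFT level corrected geometries and energies alike. Counting starts at the complex of both partners, with gas-phase electronic energy.

B: How high does the barrier lie?

A: The calculation yields a barrier of 24.4 kcal/mol. The blind guess of 22.0 kcal/mol for the barrier proved 2.4 kcal/mol too low. The start is one located arrangement of the partners, in one conformer, which need not be the lowest.

B: And the energy of the whole step?

A: This step has a -67.2 kcal/mol reaction energy from start to end of the path.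

B: What do the bonds look like at the saddle point?

A: GFN2-xTB yielded both the charges and the Wiberg bond orders. The two new contacts show a C4-N6 bond order of 0.25 in the transition structure and a C2-N8 bond order of 0.28. The alkyne carbons have a C4-C2 bond order of 2.57. The azide chain shows an N6-N9 bond order of 1.42 and an N9-N8 bond order of 2.08.

B: What do the new bonds measure in the product?

A: The computed structure shows C4-N6 of length 1.35 Å at the path's product end and C2-N8 measuring 1.36 Å at the path's end.

B: And at the transition state?

A: There the geometry has C4-N6 at 2.14 Å at the saddle. The forecast of 2.08 Å for C4-N6 was 0.06 Å too short. The other new bond shows C2-N8 at 2.14 Å at the saddle. The forecast of 2.26 Å for C2-N8 proved 0.12 Å too long.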